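`ClC=[C:7]=[O:2].O=[C:4]=[CH:8]F`

Which bonds change when these two ketenes join, and what margin do I keep on the barrier of a further reaction of this kind?

A fluorine sits on C8 and a chlorine sits on the carbon next to C7 in `ClC=[C:7]=[O:2].O=[C:4]=[CH:8]F>>O=[C:4]1[O:2]/[C:7](=C/Cl)[C@H:8]1F`. The step drawn here, read from left to right, is a [2+2] cycloaddition of two ketenes to a 4-alkylidene beta-lactone (the diketene type).

Take the two molecules on the left in turn. One is chloroketene, `ClC=[C:7]=[O:2]`. Its C7 is the middle carbon of the ketene: it holds a double bond to O2 and a double bond to an end carbon that bears the chlorine and one hydrogen. The other is fluoroketene, `O=[C:4]=[CH:8]F`. Its C4 is likewise the middle carbon of a ketene, with a double bond to an oxygen of its own and a double bond to C8. The end carbon C8 bears the fluorine and one hydrogen. Neither molecule carries a formal charge.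

The two ketenes react through different double bonds. Chloroketene reacts through its carbon-oxygen double bond, C7-O2, and its carbon-carbon double bond stays as drawn. Fluoroketene reacts through its carbon-carbon double bond, C8-C4, and its carbon-oxygen double bond stays as drawn.

Two bonds form between the molecules. C8-C7 forms and joins the fluorine-bearing carbon to the middle carbon of chloroketene. C4-O2 forms and joins the middle carbon of fluoroketene to the oxygen of chloroketene. C8-C4 drops to a single bond, and C7-O2 drops to a single bond. No bond breaks.

What is new in the product, `O=[C:4]1[O:2]/[C:7](=C/Cl)[C@H:8]1F`, is a four-membered ring of C4, O2, C7 and C8. C4 is now a carbonyl carbon, C7 keeps its double bond to the chlorine-bearing carbon outside the ring, and C8 holds the fluorine and one hydrogen.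

Both barriers count from the separated molecules, at B3LYP-D3(BJ)/def2-SVP in the gas phase, with geometries and harmonic frequencies of that level; in this class two molecules meet at the saddle point. Added here is the change in zero-point energy, the energy that a molecule's vibrations keep even at absolute zero. A correction of +1.2 kcal/mol leads from 9.5 kcal/mol in electronic energy to 10.7 kcal/mol with zero-point energy. In the 272 reactions counted for this class the median correction is +1.3 kcal/mol, four in five from +0.8 kcal/mol to +1.9 kcal/mol. What to try on a further reaction of the class: add 1.3 kcal/mol, allow a margin of 0.6 kcal/mol; at least four cases in five stayed inside that. For this reaction the sum is 10.8 kcal/mol, the computed barrier 10.7 kcal/mol: a gap of 0.1 kcal/mol, inside the margin.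

How often such an estimate holds was counted on some computed cases of the class; for further cases it may hold less often.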